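Start with what the drawing puts at each reacting atom: `CC(C)(c1ccc(Cl)cc1)[C:5]#[CH:7].Cl[B:4](Cl)[Cl:8]>>CC(C)(c1ccc(Cl)cc1)/[C:5](=[CH:7]/[Cl:8])[B:4](Cl)Cl`. The step drawn here, read from left to right, is a haloboration of an alkyne, boron and the halogen adding to one side over four centres. In the alkyne `CC(C)(c1ccc(Cl)cc1)[C:5]#[CH:7]`, C5 is the inner carbon of the triple bond. It carries a quaternary carbon, and that carbon holds two methyl groups and a phenyl ring with a chlorine para to the point of attachment. C7 is the terminal alkyne carbon and carries one hydrogen. The partner `Cl[B:4](Cl)[Cl:8]` is boron trichloride: B4 is a three-coordinate boron with three chlorines on it, and one of these, Cl8, is the chlorine that moves across to the alkyne. Two bonds form, C5-B4 and C7-Cl8, and one bond breaks, B4-Cl8. C5-C7 is drawn triple in the alkyne and double in the product. The product `CC(C)(c1ccc(Cl)cc1)/[C:5](=[CH:7]/[Cl:8])[B:4](Cl)Cl` is a chlorinated alkene with boron on it: C5 now bears a dichloroboryl group beside the quaternary carbon, and C7 bears Cl8 beside its hydrogen. Across the new double bond, B4 and Cl8 are drawn on the same side, and the quaternary carbon stands opposite Cl8. Counted from the separated molecules: electronic energies, gas phase, geometries from B3LYP-D3(BJ)/def2-SVP throughout. At M06-2X/def2-TZVP this step's barrier is 20.3 kcal/mol, at ωB97M-V/def2-TZVP 17.8 kcal/mol: a move by -2.5 kcal/mol. The median move among 87 steps of its class computed alike is -2.5 kcal/mol; eight of ten moves range from -3.2 kcal/mol to -1.9 kcal/mol: this step lies inside that span. For a next step computed alike expect the barrier at ωB97M-V/def2-TZVP within 0.7 kcal/mol of its barrier at M06-2X/def2-TZVP plus the class's median: in the class itself that held for eight of ten or more of the steps. By themselves this step's two barriers differ by 2.5 kcal/mol; adding the median gives 17.8 kcal/mol and leaves 0.0 kcal/mol: within the allowance. This step is one of the 87 steps counted.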